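`C[C:9]1=[C:6](F)[CH2:7][S:5](=O)(=O)[CH2:1]1>>C[C:9]([C:6](F)=[CH2:7])=[CH2:1].O=[S:5]=O`

`C[C:9]1=[C:6]([N+](=O)[O-])[CH2:7][S:5](=O)(=O)[CH2:1]1>>C[C:9]([C:6]([N+](=O)[O-])=[CH2:7])=[CH2:1].O=[S:5]=O`

Each of the two reactions drawn here, read from left to right, is a cheletropic loss of sulfur dioxide from a 3-sulfolene to a diene.

Single change between the two structures: the group on C6, a fluorine atom in the fluoro member and a nitro group, bonded through its nitrogen, in the nitro member. Everything else is drawn alike. The reactant is a five-membered ring of four carbons and one sulfur, running S5, C1, C9, C6, C7 and back to S5. S5 carries two doubly bonded oxygens, C9 carries a methyl group, and C6-C9 is the ring's double bond.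

Two bonds break, C7-S5 and C1-S5, both at the same sulfur, and the ring opens. No new bond forms between atoms that were apart. As drawn, C7-C6 rises to a double bond, C9-C1 rises to a double bond, and C6-C9 drops to a single bond.

Note the position: C6 is bonded to C7, one end of the breaking C7-S5 bond, and C6 itself stands at neither end of a breaking bond. Its bond to the changed group stays intact.

Products: sulfur dioxide, made of S5 and its two oxygens, and an open-chain diene with methylene ends at C1 and C7, the methyl group on C9 and the fluorine or nitro group on C6.

No structure is optimised anew for either level: the geometries are those of B3LYP-D3(BJ)/def2-SVP; every barrier below is an electronic energy in the gas phase; a gap is called only where it is larger than 1.0 kcal/mol; both members' barriers are counted from the reactant at its lowest located minimum.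

For the fluoro member the barrier at B3LYP-D3(BJ)/def2-SVP is 20.0 kcal/mol, for the nitro member it is 21.0 kcal/mol; at 1.0 kcal/mol apart the two are too close to call.

At ωB97M-V/def2-TZVP the barrier is 33.9 kcal/mol for the fluoro member and 35.0 kcal/mol for the nitro member: the fluoro member has the lower barrier, by 1.1 kcal/mol.

Between B3LYP-D3(BJ)/def2-SVP and ωB97M-V/def2-TZVP the two barriers move by +13.9 kcal/mol (the fluoro member) and +14.0 kcal/mol (the nitro member); taken as the nitro member's barrier less the fluoro member's, the gap is +1.0 kcal/mol at B3LYP-D3(BJ)/def2-SVP and +1.1 kcal/mol at ωB97M-V/def2-TZVP, a move of 0.1 kcal/mol.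

Taking the counted pairs of the class together, 438 pairs of 294 reactions, a gap moves by 0.6 kcal/mol in the median where a barrier moves by 13.9 kcal/mol (sizes alone), and by 1.2 kcal/mol or less in eight pairs of ten; of the 266 pairs whose gap is called at B3LYP-D3(BJ)/def2-SVP, the order at ωB97M-V/def2-TZVP is the same in 229, the reverse in none and too close to call in 37; this pair is one of those counted.

With a further pair of the class in view, the gap at B3LYP-D3(BJ)/def2-SVP carries over to ωB97M-V/def2-TZVP as it is, within 1.2 kcal/mol in eight cases of ten; a barrier by itself moves by 13.9 kcal/mol in the median, at least twice as far as a gap (0.6 kcal/mol); the 1.2 kcal/mol comes from the spread of the gaps' moves and says nothing of the error of either level.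

The gap of this pair moves by 0.1 kcal/mol, which lies within the 1.2 kcal/mol that covers eight cases of ten; and an order that cannot be called at B3LYP-D3(BJ)/def2-SVP is called at ωB97M-V/def2-TZVP: the lower barrier is the fluoro member's.

How often such an estimate holds was counted on some computed cases of the class; for further cases it may hold less often.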